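Bonds to make and break, by atom label, in `CCC(=O)C[CH2:3][c:9]1[n:8][o:5][c:7](=O)[o:1]1>>CCC(=O)C[CH2:3][N:8]=[C:9]=[O:1].O=[C:7]=[O:5]`: C3-N8 is the one to make, and C3-C9, N8-O5 and C7-O1 are the ones to break. As drawn, from left to right, this step is a loss of carbon dioxide from a dioxazolone to an isocyanate (the Lossen type).

Left side, one molecule: a five-membered ring of two carbons, two oxygens and one nitrogen, with a side chain on one ring carbon. C9 carries that chain and is bonded to N8 and O1 in the ring. N8 bears no hydrogen and no group of its own; its other ring neighbour is O5. O5 and O1 are both bonded to C7, which also carries a carbonyl oxygen outside the ring. The chain begins at C3, a methylene, continues through a second methylene, and reaches a ketone carbonyl with an ethyl group on it.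

Right side, two separate molecules. One is the isocyanate `CCC(=O)C[CH2:3][N:8]=[C:9]=[O:1]`, where C3 is bonded to N8, N8 is double-bonded to C9, and C9 is double-bonded to O1. The other is carbon dioxide, `O=[C:7]=[O:5]`, made of C7, O5 and the carbonyl oxygen of the ring.

C3 passes from C9 to N8. C9-O1 rises to a double bond, and O5-C7 rises to a double bond.

Electronic energies in the gas phase are used throughout; one set of geometries, optimised at B3LYP-D3(BJ)/def2-SVP, serves both levels; each reaction energy is taken between the separate, relaxed molecules of the two sides. For this step the calculation gives a reaction energy of -42.0 kcal/mol at B3LYP/def2-SVP and of -38.6 kcal/mol at B3LYP-D3(BJ)/def2-SVP: the reaction energy shifts by +3.4 kcal/mol. For this class (256 counted steps), shifts run from +3.2 kcal/mol to +4.2 kcal/mol in eight cases of ten, with a median of +3.5 kcal/mol; among those counted, this step lies inside that span. On a further step of the class, add 3.5 kcal/mol to its reaction energy at B3LYP/def2-SVP to estimate the one at B3LYP-D3(BJ)/def2-SVP; the margin is 0.7 kcal/mol, as far as that span reaches from the median; the margin tells how well the one level can stand in for the other in this class, not how accurate either is. For this step the rule yields -42.0 kcal/mol plus 3.5 kcal/mol, that is -38.5 kcal/mol; at B3LYP-D3(BJ)/def2-SVP the calculation gives -38.6 kcal/mol, a gap of 0.1 kcal/mol, inside the margin.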